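What happens to this cycloaddition when the benzyl group on the azide is replaced by a tert-butyl group?

Start with the drawings. One azide is `[N-:7]=[N+:1]=[N:6]Cc1ccccc1`, the other is `CC(C)(C)[N:6]=[N+:1]=[N-:7]`, and both meet the same alkene, `[CH2:4]=[CH:5]COC`. The benzyl or tert-butyl group sits on N6, the azide nitrogen that gains a bond to C5. C5 is the alkene carbon carrying the methoxymethyl arm, and C4 is its bare methylene end. At the other end of the azide, N7 gains a bond to C4, and N1 stands between N6 and N7. The changed group therefore stands directly on a reacting atom, and the carbon which that atom bonds to carries the arm. Benzyl joins N6 through a methylene, and tert-butyl joins it through a carbon with three methyl groups.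

Now to what one would expect from these structures. The forecaster reasoned that the tert-butyl group would be the stronger donor and that this would slightly favour the tert-butyl azide. It reasoned that the three methyl groups would press on the methoxymethyl arm as N6 bonded to C5. The forecaster thought a benzyl group would turn its flat ring away from the alkene. The forecaster concluded that the penalty for tert-butyl would outweigh the donor effect. It expected the benzyl azide to have the lower barrier and put a figure on the gap.

Barriers are counted from the separated molecules; unless something else is named they are given in electronic energy, in the gas phase, at ωB97M-V/def2-TZVP//B3LYP-D3(BJ)/def2-SVP. The blind forecast that the benzyl member would have the lower barrier holds: the barrier in electronic energy above the separated molecules at ωB97M-V/def2-TZVP//B3LYP-D3(BJ)/def2-SVP in the gas phase for the tert-butyl member, 19.5 kcal/mol, is higher than that for the benzyl member, 17.7 kcal/mol. On the size of the gap, the blind forecast of 1.8 kcal/mol for the gap by which the benzyl member would lie below the other, both barriers taken in electronic energy above the separated molecules at ωB97M-V/def2-TZVP//B3LYP-D3(BJ)/def2-SVP in the gas phase, came out exactly right, which counts as a hit. In the calculation, the barrier in electronic energy above the separated molecules at ωB97M-V/def2-TZVP//B3LYP-D3(BJ)/def2-SVP in the gas phase of the benzyl member lies 1.8 kcal/mol below that of the tert-butyl member.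

What do the two transition states look like? In each one the reacting atoms form a ring of five atoms. The bond to ask about now is N6-C5, the new bond at the nitrogen that carries the group. By bond order is meant the Wiberg bond order in the IAO basis, at B3LYP-D3(BJ)/def2-SVP. The two members are about the same in the N6-C5 distance, the share of its change in bond order that N6-C5 has made and the share of its change in bond order that N7-C4 has made, all at the transition state.

The other new bond is N7-C4, at the far end of the azide. N7-C4 at the transition state of the benzyl member, 2.13 Å, is longer than that bond at the transition state of the tert-butyl member, 2.08 Å. Within each structure, N7-C4 at the transition state of the benzyl member, 2.13 Å, is shorter than N6-C5, 2.19 Å, while N7-C4 at the transition state of the tert-butyl member, 2.08 Å, is shorter than N6-C5, 2.17 Å. As for the position along the path, the transition state is early in both members.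

Each product carries a ring of five atoms, closed by N6-C5 and N7-C4. The reaction energy in electronic energy between the separate, relaxed molecules of the two sides at ωB97M-V/def2-TZVP//B3LYP-D3(BJ)/def2-SVP in the gas phase for the tert-butyl member, -29.5 kcal/mol, is higher than that for the benzyl member, -35.2 kcal/mol. Finally, the barrier in electronic energy above the separated molecules at B3LYP-D3(BJ)/def2-SVP in the gas phase for the benzyl member, 10.2 kcal/mol, is lower than that for the tert-butyl member, 12.3 kcal/mol.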